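In `O=C(c1cccc([C:3]#[N+:6][S-:9])c1)C(F)(F)F` the carbon C3 is bonded to a benzene ring, and meta to C3 on that ring stands a trifluoroacetyl group: a ketone carbonyl whose carbon carries a trifluoromethyl group. Next to C3 lies N6, which bears a formal positive charge, and at the end of the chain stands S9, which bears a formal negative charge and has N6 as its sole neighbour. In `[CH:7]#[C:2]Br` the two carbons of the triple bond are C2, which carries bromine, and C7, which carries hydrogen. The step as drawn is `O=C(c1cccc([C:3]#[N+:6][S-:9])c1)C(F)(F)F.Br[C:2]#[CH:7]>>O=C(c1cccc(-[c:3]2[n:6][s:9][cH:7][c:2]2Br)c1)C(F)(F)F`. As drawn, from left to right, this step is a 1,3-dipolar cycloaddition of a nitrile sulfide to an alkyne.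

The atoms C3, N6 and S9 make up an unbranched chain, and its two ends are the atoms that bond to the alkyne. Two bonds form. C3-C2 joins the carbon bearing the benzene ring to the carbon bearing bromine, and S9-C7 joins sulfur to the carbon bearing hydrogen. N6 gains no new neighbour, and the nitrogen-sulfur bond stands in both structures. C3-N6 is a triple bond in the reactant and a double bond in a localised drawing of the product. In the same drawing, C2-C7 passes from triple to double. The benzene ring and the trifluoroacetyl group carry no bond that changes. New in the product is a five-membered ring of C3, N6, S9, C7 and C2, free of formal charges, in which C3 bears the benzene ring, C2 bears bromine and C7 bears hydrogen.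

Barriers from the separated molecules, in electronic energy, in the gas phase, on geometries optimised at B3LYP-D3(BJ)/def2-SVP. The barrier of this step: 15.6 kcal/mol at B3LYP/def2-SVP; 6.8 kcal/mol at B3LYP-D3(BJ)/def2-SVP; the move, -8.8 kcal/mol. The class's own record, 298 steps computed alike: a median move of -8.1 kcal/mol, eight of ten from -10.0 kcal/mol to -6.1 kcal/mol: this step lies inside that span. In eight of ten or more of these steps the class's median, added to the barrier at B3LYP/def2-SVP, gave the barrier at B3LYP-D3(BJ)/def2-SVP to within 2.0 kcal/mol: on a next step of the class computed alike allow for that much. On this step itself 15.6 kcal/mol with the median added gives 7.5 kcal/mol, 0.7 kcal/mol from the 6.8 kcal/mol at B3LYP-D3(BJ)/def2-SVP: within that allowance.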